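The forecaster in this case could see the structures, the bonds that change, the level of theory, the medium and the question put to it; it could see no number of the calculation, neither an energy nor a distance nor a charge. The step under discussion is `Cc1ccc(S[C:6]([O:5][CH2:1][CH:4]=[CH2:8])=[S:9])cc1>>Cc1ccc(S[C:6](=[O:5])[S:9][CH2:8][CH:4]=[CH2:1])cc1`. As drawn, from left to right, this step is a concerted [3,3] rearrangement of an O-allylic thiono compound to the S-allylic thiolo compound.

On the left side, C6 has three neighbours: the sulfur of the para-tolylthio group, O5, and the thione sulfur S9, drawn with a double bond to C6. O5 carries the allyl chain, with C1 as its methylene end, C4 in the middle and C8 as the terminal alkene carbon, and C4 and C8 share the double bond. On the right side the same chain hangs from S9 through C8, C4 and C1 share the double bond, and C6 is a carbonyl carbon. To get there, S9-C8 forms and O5-C1 breaks. As drawn, C4-C8 drops to a single bond and C1-C4 rises to a double bond; S9-C6 drops to a single bond and C6-O5 rises to a double bond. The atoms O5, C6, S9, C8, C4 and C1 make up the ring of the transition state, and its shape here is a boat: these six atoms lie roughly as in the boat form of cyclohexane.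

From these structures the forecaster reasoned toward a barrier, two lengths and an overall character for the transition state. The forecaster reasoned that a carbonyl would replace a weak thiocarbonyl, and that this exchange would make the step clearly exothermic. It expected the transition state to sit on the reactant side of the path, and so to be early. The forecaster argued that a boat would carry a penalty over a chair because the allyl fragment would stand eclipsed over the thiocarbonyl fragment. It reasoned that the large, polarizable sulfur and the long forming bond would soften that penalty. The forecaster concluded that these effects together would fix its figure for the barrier. It expected O5-C1 to stretch clearly at the transition state, with the early character limiting the stretch. It expected S9-C8 to stay long at that point since the large sulfur could begin bonding from far out. The forecaster thought that the exothermicity should favour an early saddle as well.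

Turning to the energetics, energies are given in electronic energy at ωB97M-V/def2-TZVP//B3LYP-D3(BJ)/def2-SVP in the gas phase, unless something else is named, and a barrier is counted from the minimum at the reactant end of the path. For the overall change, the calculation gives a -15.1 kcal/mol reaction energy in electronic energy between the minima at the two ends of the path at ωB97M-V/def2-TZVP//B3LYP-D3(BJ)/def2-SVP in the gas phase. The path has a single stage. The climb to the saddle point is a barrier in electronic energy above the minimum at the reactant end of the path at ωB97M-V/def2-TZVP//B3LYP-D3(BJ)/def2-SVP in the gas phase that comes to 30.5 kcal/mol. The blind forecast of 31.0 kcal/mol for the barrier in electronic energy above the minimum at the reactant end of the path at ωB97M-V/def2-TZVP//B3LYP-D3(BJ)/def2-SVP in the gas phase lies 0.5 kcal/mol over the calculated value and counts as a hit.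

Geometry comes next. For the breaking bond, the optimised structures show an O5-C1 distance of 1.45 Å at the reactant end of the path and an O5-C1 distance of 1.89 Å at the transition state. The forecast of 2.05 Å for O5-C1 is 0.16 Å longer than the calculated value. For the forming bond, the computed path has an S9-C8 distance of 1.85 Å at the product end of the path and an S9-C8 distance of 2.59 Å at the transition state. The forecast of 2.55 Å for S9-C8 is 0.04 Å shorter than the calculated value and counts as a hit.

To gauge how far each bond has come, note that charges are IAO charges and bond orders are Wiberg bond orders in the IAO basis, at B3LYP-D3(BJ)/def2-SVP. The two bonds that form and break carry an S9-C8 bond order of 0.30 at the transition state and an O5-C1 bond order of 0.43. The bonds to C6 in the ring carry a C6-O5 bond order of 1.44 and an S9-C6 bond order of 1.40. The allyl chain carries a C1-C4 bond order of 1.35 and a C4-C8 bond order of 1.56. At the oxygen, the calculation places O5 with a charge of -0.30 e at the reactant end of the path and O5 with a charge of -0.38 e at the transition state. The thione sulfur has S9 with a charge of -0.18 e at the reactant end of the path and S9 with a charge of -0.16 e at the transition state. S9-C8 stands at 31% of its change in bond order, and O5-C1 stands at 52% of its change in bond order. On average the two forming and breaking bonds stand at 41% of their change in bond order. O5-C1 is further along than S9-C8 at the transition state. On the overall character of the saddle point, the blind forecast that the transition state would be early does not hold: this is a central transition state.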